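`C/[N:9]=[C:6](\c1ccc(Br)cc1)[O:2][c:7]1ccccc1`

Nothing gets taken on trust here, so begin with the drawing. N9 carries a methyl group and stands double-bonded to C6. C6 also carries a bromophenyl ring, with the bromine opposite the point of attachment, and it is singly bonded to O2. O2 in turn carries a plain phenyl ring through its ring carbon C7. The step as drawn is `C/[N:9]=[C:6](\c1ccc(Br)cc1)[O:2][c:7]1ccccc1>>C[N:9]([C:6](c1ccc(Br)cc1)=[O:2])[c:7]1ccccc1`. As drawn, from left to right, this step is a Chapman rearrangement.

Which bonds does the drawing demand? C7-N9 forms and C7-O2 breaks, in the same step. C6-N9 drops to a single bond and O2-C6 rises to a double bond. The methyl group stays on N9 and the bromophenyl ring stays on C6.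

What could one say from the structures alone? The forecaster reasoned that N9 would attack C7 with its lone pair. The forecaster reasoned that N9, C6, O2 and C7 would be held close together at the saddle, and that the phenyl ring at C7 would offer little help as the nitrogen adds. The forecaster inferred its barrier from those two points. The forecaster argued that this arrangement should force both bonds to be engaged at the saddle, so the transition state should lie midway. It reasoned that the lone pair would have to build a partial bond to C7 before O2 could depart, so C7-N9 should change ahead of C7-O2. The forecaster expected both bonds to change across a single saddle with no intermediate.

The calculation comes next. Energies are given in electronic energy at B3LYP-D3(BJ)/def2-SVP in the gas phase, unless something else is named, and a barrier is counted from the minimum at the reactant end of the path. Bond orders are Wiberg bond orders in the IAO basis and charges are IAO charges.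

What do C7-N9 and C7-O2 measure on the way up? 25% into the stretch of the path in which the bonds change, the electronic energy at B3LYP-D3(BJ)/def2-SVP in the gas phase stands at 31.6 kcal/mol above the minimum at the reactant end of the path; C7-N9 is 2.02 Å long (bond order 0.21), C7-O2 is 1.52 Å long (0.82).

Where does the transition state lie? The transition state lies at 46% of the stretch of the path in which the bonds change. The blind forecast that the transition state would be central holds: judged by how far the bond changes have come, the transition state is central.

How high is that saddle? It carries a 39.7 kcal/mol barrier in electronic energy above the minimum at the reactant end of the path at B3LYP-D3(BJ)/def2-SVP in the gas phase. Right beside it stands a 40.7 kcal/mol barrier in electronic energy above the minimum at the reactant end of the path at ωB97M-V/def2-TZVP//B3LYP-D3(BJ)/def2-SVP in the gas phase. The blind forecast of 38.0 kcal/mol for the barrier in electronic energy above the minimum at the reactant end of the path at B3LYP-D3(BJ)/def2-SVP in the gas phase lies 1.7 kcal/mol under the calculated value and counts as a hit.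

Do the two bonds change together or one after the other? The blind forecast that C7-N9 would change before C7-O2 along the path stays open: the calculation does not settle it.

Is there any intermediate stage to account for on the way across? The forecast that the path would run in one stage holds: the path runs in one stage.

And what do C7-N9 and C7-O2 measure just past the saddle? 50% into the stretch of the path in which the bonds change, the electronic energy at B3LYP-D3(BJ)/def2-SVP in the gas phase stands at 39.3 kcal/mol above the minimum at the reactant end of the path; C7-N9 is 1.79 Å long (bond order 0.57), C7-O2 is 1.73 Å long (0.51).

At 50% of that stretch the path is not yet at its end: the energy there lies 56.9 kcal/mol above the minimum at the product end of the path. The calculation gives a reaction energy in electronic energy between the minima at the two ends of the path at B3LYP-D3(BJ)/def2-SVP in the gas phase that comes to -17.6 kcal/mol.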